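`CC(C)C[c:4]1[n:8][n:7][cH:2][n:1][n:10]1.C[C:3]#[CH:11]>>CC(C)C[C@@:4]12[N:8]=[N:7][C@@H:2]([N:1]=[N:10]1)[C:3](C)=[CH:11]2`

`CC(C)C[c:4]1[n:8][n:7][cH:2][n:1][n:10]1.[CH:11]#[CH:3]>>CC(C)C[C@:4]12[N:8]=[N:7][C@H:2]([N:1]=[N:10]1)[CH:3]=[CH:11]2`

Taken from left to right as drawn, each of the two reactions is a Diels-Alder reaction of an azine with an alkyne.

The two reactions differ at one place: C3 carries a methyl group in the methyl member and a hydrogen atom in the hydrogen member. The left-hand side of each reaction holds two molecules. One is common to both members, a six-membered ring of C4, N8, N7, C2, N1 and N10, with an isobutyl group on C4 and a hydrogen atom on C2. The other is an alkyne with a hydrogen atom on C11: propyne in the methyl member, ethyne in the hydrogen member. The right-hand side of each reaction holds one molecule, a bicycle with C4 and C2 as bridgeheads, joined by three two-atom bridges. In both reactions the right-hand side has two new bonds, C4-C11 and C2-C3, and no bond is gone. C4-N8, C4-N10, N7-C2 and N1-C2 each drops to a single bond; N8-N7 and N10-N1 each rises to a double bond; C11-C3, a triple bond on the left-hand side, is a double bond on the right-hand side. On both sides the methyl group of the methyl member stands directly on C3, an atom whose bonds change.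

The four reaction energies are electronic energies, computed for the gas phase; two reaction energies within 1.0 kcal/mol of each other are too close to call; otherwise the more negative one is named as the lower; both reaction energies are defined alike: the difference between the separate, relaxed molecules of the two sides, with the left-hand side subtracted; structures are not part of the comparison: reactants and products are those optimised at B3LYP-D3(BJ)/def2-SVP for both levels.

At B3LYP-D3(BJ)/def2-SVP, -38.2 kcal/mol is computed as the reaction energy of the methyl member, -40.8 kcal/mol as that of the hydrogen member; the hydrogen member's reaction energy is the lower of the two, by 2.6 kcal/mol.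

Taken at B3LYP-D3(BJ)/def2-TZVP, the reaction energy is -32.5 kcal/mol in the methyl member's case and -35.2 kcal/mol in the hydrogen member's; the hydrogen member's reaction energy is the lower of the two, by 2.7 kcal/mol.

The difference, the hydrogen member's reaction energy less the methyl member's, is itself a reaction energy: that of a formal exchange, the hydrogen member's reaction run forwards and the methyl member's run backwards.

On going from B3LYP-D3(BJ)/def2-SVP to B3LYP-D3(BJ)/def2-TZVP the reaction energy of the methyl member shifts by +5.7 kcal/mol, the one of the hydrogen member by +5.6 kcal/mol; that takes the difference from -2.6 kcal/mol to -2.7 kcal/mol: a change of 0.1 kcal/mol.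

In this class, where 100 pairs of 84 reactions are counted, one reaction energy shifts by 4.9 kcal/mol and a pair's difference by 0.6 kcal/mol (median sizes); in eight pairs out of ten the difference changes by 1.0 kcal/mol at most; ranking is possible at B3LYP-D3(BJ)/def2-SVP for 82 pairs: at B3LYP-D3(BJ)/def2-TZVP the ranking comes out the same in 77, opposite in none, too close to call in 5; the pairs counted for the class include this pair.

For one more pair from the class, estimate the difference at B3LYP-D3(BJ)/def2-TZVP by the one at B3LYP-D3(BJ)/def2-SVP; eight times out of ten the two lie within 1.0 kcal/mol; in 77 of the 82 ranked pairs the lower member stays the same; for a single reaction energy the median shift is 4.9 kcal/mol: at least twice a difference's 0.6 kcal/mol; the counts compare one setting with the other and give no verdict on either level.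

For this pair the rule is off by 0.1 kcal/mol, a miss within the 1.0 kcal/mol that covers eight pairs in ten; and the hydrogen member keeps the lower reaction energy from B3LYP-D3(BJ)/def2-SVP to B3LYP-D3(BJ)/def2-TZVP.

How often such an estimate holds was counted on some computed cases of the class; for further cases it may hold less often.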